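`CC(=O)OC[C:5](=[O:9])[CH:1]=[C:10]=[O:3].[CH:8]#[CH:4]>>CC(=O)OC[c:5]1[o:9][cH:8][cH:4][c:10](=[O:3])[cH:1]1`

`Cl[C:5]([CH:1]=[C:10]=[O:3])=[O:9].[CH:8]#[CH:4]>>Cl[c:5]1[cH:1][c:10](=[O:3])[cH:4][cH:8][o:9]1`

One class holds both reactions shown: taken from left to right as drawn, either one is a [4+2] cycloaddition of an alpha-oxoketene with an alkyne to a 4H-pyran-4-one.

The acetoxymethyl member and the chloro member share one reacting frame, so I read them as a single drawing with one group swapped. On the left of each stand two molecules. One is an alpha-oxoketene, with O9 double-bonded to C5, C5 singly bonded to C1, C1 double-bonded to C10 and C10 double-bonded to O3. The other is the alkyne, with C8 triple-bonded to C4. On the right of each stands one molecule with a six-membered ring. That ring runs C5, O9, C8, C4, C10, C1. The right-hand side has two bonds that the left-hand side lacks: O9-C8 forms and C10-C4 forms. No link between two atoms is gone; O9-C5 drops to a single bond, C1-C10 drops to a single bond, C8-C4 drops to a double bond, and C5-C1 rises to a double bond. The changed group hangs on C5: an acetoxymethyl group in the acetoxymethyl member, a chlorine atom in the chloro member. On the left-hand side it sits on C5, an atom whose bonds change, and C5 is bonded to O9, which takes a new bond. On the right-hand side it sits on that same carbon, now a ring atom between O9 and C1.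

Both reaction energies are defined alike: the difference between the separate, relaxed molecules of the two sides, with the left-hand side subtracted; neither kind of energy has structures of its own: structures and harmonic frequencies are those of B3LYP-D3(BJ)/def2-SVP; the reaction energies compared come from the single level B3LYP-D3(BJ)/def2-SVP, for the gas phase; two reaction energies within 1.0 kcal/mol of each other are too close to call; otherwise the more negative one is named as the lower; free energy is meant at 298.15 K, with each molecule as an ideal gas at 1 atm; both reactions join two molecules into one; the entropy lost with the free motion of two molecules enters only the free energy, with a plus sign.

In electronic energy, -61.4 kcal/mol is computed as the reaction energy of the acetoxymethyl member, -52.1 kcal/mol as that of the chloro member; the acetoxymethyl member's reaction energy is the lower of the two, by 9.3 kcal/mol.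

The acetoxymethyl member has a reaction energy of -44.1 kcal/mol in free energy, the chloro member one of -34.8 kcal/mol: the acetoxymethyl member is lower in reaction energy by 9.3 kcal/mol.

Run the chloro member's reaction forwards and the acetoxymethyl member's backwards, on paper: the energy of that exchange is the chloro member's reaction energy less the acetoxymethyl member's.

Between electronic energy and free energy the shifts in reaction energy are +17.3 kcal/mol for the acetoxymethyl member, +17.3 kcal/mol for the chloro member: the difference stays at +9.3 kcal/mol, the same to the tenth.

For 333 pairs from 229 reactions of the class, 0.5 kcal/mol is the median size of a difference's change, 18.8 kcal/mol that of a reaction energy's shift; in eight pairs out of ten the change is 1.1 kcal/mol or less; a lower member is named in electronic energy in 217 pairs; in free energy that member stays lower in 201, gives way in none, and the call is too close in 16; this pair is part of that count.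

Given a further pair from this class, carry the difference in electronic energy over unchanged; eight times out of ten the difference in free energy lies within 1.1 kcal/mol of that; in 201 of the 217 ranked pairs the lower member stays the same; one reaction energy alone shifts by 18.8 kcal/mol in the median, at least double the 0.5 kcal/mol of a difference; what is measured is the change of the kind of energy, not the error of the harmonic treatment.

The rule holds exactly here: the difference is the same to the tenth at both settings; and the acetoxymethyl member keeps the lower reaction energy from electronic energy to free energy.

How often such an estimate holds was counted on some computed cases of the class; for further cases it may hold less often.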